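The two partners are small enough to be read atom by atom. The first, `O=C1CC[N+:3](=[CH2:9])[N-:6]1`, is a five-membered ring of three carbons and two adjacent nitrogens: a carbonyl carbon, two methylene carbons, N3 and N6. N3 bears a formal positive charge and carries the exocyclic methylene C9 through a double bond. N6 bears a formal negative charge and stands directly next to the carbonyl carbon. The second partner, `Fc1ccccc1[C:7]#[CH:1]`, is a terminal alkyne: C1 bears a hydrogen, and C7 bears the benzene ring, whose fluorine stands on the ring carbon next to the point of attachment.

C9 and N6 are the two atoms that must bond to the alkyne, and the alkyne can meet them in two orientations. In the reaction drawn as `O=C1CC[N+:3](=[CH2:9])[N-:6]1.Fc1ccccc1[C:7]#[CH:1]>>O=C1CC[N:3]2[CH2:9][CH:1]=[C:7](c3ccccc3F)[N:6]12`, C9-C1 and N6-C7 form; this is the substituted carbon at nitrogen path, ending in `O=C1CCN2CC=C(c3ccccc3F)N12`. In the reaction drawn as `O=C1CC[N+:3](=[CH2:9])[N-:6]1.Fc1ccccc1[C:7]#[CH:1]>>O=C1CC[N:3]2[CH2:9][C:7](c3ccccc3F)=[CH:1][N:6]12`, C9-C7 and N6-C1 form; this is the substituted carbon at carbon path, ending in `O=C1CC[N:3]2[CH2:9][C:7](c3ccccc3F)=[CH:1][N:6]12`. On both paths C9-N3 drops to a single bond, and a double bond remains between C1 and C7. Each product has two five-membered rings that share the nitrogen-nitrogen bond.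

The forecaster reasoned that C9 would be the electrophilic end of this ring and N6 the nucleophilic end. It reasoned that the alkyne would be most reactive at the bare terminal C1. The forecaster expected that C9 reaching for C1 would leave the developing charge or radical character on C7, where the aryl ring could delocalize it. The forecaster expected that C9 reaching for C7 would leave that character on the bare C1 with nothing to stabilize it. The forecaster expected that the substituted carbon at nitrogen path would have the lower barrier by a clear margin.

Here the level is ωB97M-V/def2-TZVP//B3LYP-D3(BJ)/def2-SVP in the gas phase, energies are told in electronic energy and a barrier is measured from the separated molecules, save where something else is named. On the ordering of the paths, the blind forecast that the substituted carbon at nitrogen path would have the lower barrier holds: the barrier in electronic energy above the separated molecules at ωB97M-V/def2-TZVP//B3LYP-D3(BJ)/def2-SVP in the gas phase on the substituted carbon at carbon path, 8.2 kcal/mol, is higher than that on the substituted carbon at nitrogen path, 7.0 kcal/mol. The blind forecast of 2.0 kcal/mol for the gap by which the substituted carbon at nitrogen path would lie below the other, both barriers taken in electronic energy above the separated molecules at ωB97M-V/def2-TZVP//B3LYP-D3(BJ)/def2-SVP in the gas phase, came out 0.8 kcal/mol too large, which counts as a hit.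

In the calculation, the barrier in electronic energy above the separated molecules at ωB97M-V/def2-TZVP//B3LYP-D3(BJ)/def2-SVP in the gas phase of the substituted carbon at carbon path lies 1.2 kcal/mol above that of the substituted carbon at nitrogen path. The substituted carbon at nitrogen path is favoured over the substituted carbon at carbon path, of the paths computed. Where do the paths stand once the new ring has closed? The reaction energy in electronic energy between the separate, relaxed molecules of the two sides at ωB97M-V/def2-TZVP//B3LYP-D3(BJ)/def2-SVP in the gas phase on the substituted carbon at carbon path, -60.6 kcal/mol, is lower than that on the substituted carbon at nitrogen path, -58.3 kcal/mol.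

How far have the new bonds come at each saddle point? For this question and the next, the bond orders are of Wiberg's kind, in the IAO basis and the charges are IAO charges, at B3LYP-D3(BJ)/def2-SVP. The transition state is early in both paths. C9-C1 has made 37% of its change in bond order at the transition state of the substituted carbon at nitrogen path, while N6-C7 has made 14% of its change in bond order. At the transition state of the substituted carbon at nitrogen path, N6-C7 is less advanced than C9-C1. Turning to the substituted carbon at carbon path, C9-C7 has made 30% of its change in bond order at the transition state of the substituted carbon at carbon path, and N6-C1 has made 29% of its change in bond order. At the transition state of the substituted carbon at carbon path, C9-C7 and N6-C1 are about equally far along.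

Where does the charge lie at these saddle points? At the methylene end, the charge on C9 at the transition state of the substituted carbon at nitrogen path, -0.16 e, and that at the transition state of the substituted carbon at carbon path, -0.16 e, are about the same. At the nitrogen end, the charge on N6 at the transition state of the substituted carbon at nitrogen path, -0.31 e, is more negative than that at the transition state of the substituted carbon at carbon path, -0.27 e. On the alkyne, the calculation shows C1 with a charge of -0.24 e at the transition state of the substituted carbon at nitrogen path and C7 with a charge of 0.01 e. The corresponding alkyne atoms on the substituted carbon at carbon path are C7 with a charge of -0.10 e at the transition state of the substituted carbon at carbon path and C1 with a charge of -0.15 e.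

For the same two paths, the barrier in electronic energy above the separated molecules at B3LYP-D3(BJ)/def2-SVP in the gas phase on the substituted carbon at nitrogen path, 0.2 kcal/mol, is lower than that on the substituted carbon at carbon path, 3.9 kcal/mol.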